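How far can a reading of the bare structures get on this step, `C/[CH:2]=[CH:7]/[CH:8]=[O:6].C/[CH:4]=[CH:5]/c1ccco1>>C[C@@H:2]1[CH:7]=[CH:8][O:6][C@H:5](c2ccco2)[C@H:4]1C`, and what does the calculation make of that reading?

On seeing the two structures, the forecaster thought that the aldehyde should act as the electrophilic four-atom unit and that the furyl alkene should be its electron-rich partner. The step drawn here, read from left to right, is a hetero-Diels-Alder reaction of a heterodiene with an alkene. Partner A is `C/[CH:2]=[CH:7]/[CH:8]=[O:6]`, which bears C2, O6, C7 and C8, and partner B is `C/[CH:4]=[CH:5]/c1ccco1`, which bears C4 and C5.

Let us go slowly and read the drawing before anything else. C2 and C4 each bear a methyl group, and C5 bears the furan ring. Two bonds form, C2-C4 and O6-C5, and they close a ring of six atoms. In that ring C7-C8 rises to a double bond, while C2-C7, C8-O6 and C4-C5 each drop to a single bond.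

Now comes the reasoning from those structures. The forecaster reasoned that the furan ring would push electron density into C5 and stabilise positive character on that carbon. The forecaster inferred that the carbon-carbon bond should run ahead, and that the bond from oxygen to C5 should lag. The forecaster expected the forming carbon-carbon bond to be the shorter of the two at the transition state, and it expected the carbon-oxygen bond to be noticeably longer. The forecaster judged that both bonds would stay distant from their final lengths, and that the double bonds of both partners would be only partly disrupted. It concluded that the transition state should sit early on the path. The forecaster reasoned that a barrier above the complex of the two partners should be lowered by their electronic match, and that it should be raised by the lack of activating groups beyond the aldehyde itself.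

Keep those lines of thought in mind and turn to the calculation. Its saddle point has a single imaginary frequency of 498i cm-1. Take the carbon-carbon bond: the optimised structure has C2-C4 at 1.91 Å at the transition state, and the forecast of 2.12 Å for C2-C4 proved 0.21 Å too long. The bond to oxygen shows O6-C5 at 2.33 Å. The forecast of 2.52 Å for O6-C5 proved 0.19 Å too long. For scale, the finished ring has C2-C4 at 1.55 Å at the product end of the path and O6-C5 at 1.43 Å.

Bond orders give a second view, and here bond orders are Wiberg bond orders in the IAO basis, at B3LYP-D3(BJ)/def2-SVP. The forming bonds carry a C2-C4 bond order of 0.57 at the transition state and an O6-C5 bond order of 0.21. How far have the two bonds come? C2-C4 has covered 58% of the way to its product bond order, and O6-C5 has covered 22% of the way to its product bond order. Within partner A the calculation shows a C7-C8 bond order of 1.38, a C2-C7 bond order of 1.30 and a C8-O6 bond order of 1.53. Partner B has a C4-C5 bond order of 1.32. The two forming bonds have made 40% of their change in bond order on average, and the blind forecast that the transition state would be early holds: this is an early transition state.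

The motion across the saddle point offers a further look. Of the stretching of the two forming bonds in the imaginary mode, C2-C4 makes up 86%. Along the path O6-C5 lags behind C2-C4.

That leaves the energies. Unless the sentence names something else, read every energy as electronic energy at M06-2X/def2-TZVP on geometries from B3LYP-D3(BJ)/def2-SVP in the gas phase and every barrier as measured from the complex of the two partners. The transition state computed for this step is the exo one. Endo and exo go by the alkene's methyl group here, and not by its aryl group. The step as a whole comes with a -19.9 kcal/mol reaction energy between the minima at the two ends of the path, in electronic energy at M06-2X/def2-TZVP//B3LYP-D3(BJ)/def2-SVP in the gas phase. The cost of the climb can be split between the two partners. The 24.3 kcal/mol of electronic energy to distort partner A, the 15.2 kcal/mol of electronic energy to distort partner B and the electronic interaction energy of -20.4 kcal/mol between them add up to the barrier of 19.1 kcal/mol in electronic energy above the separated molecules at B3LYP-D3(BJ)/def2-SVP in the gas phase. Last comes a 29.7 kcal/mol barrier above the complex of the two partners, in electronic energy at M06-2X/def2-TZVP//B3LYP-D3(BJ)/def2-SVP in the gas phase, and the blind forecast of 18.0 kcal/mol for the barrier in electronic energy above the complex of the two partners at M06-2X/def2-TZVP//B3LYP-D3(BJ)/def2-SVP in the gas phase proved 11.7 kcal/mol too low.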